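The question: follow the reaction below from its reactant end to its product end, and state where the transition state lies, how high the barrier stands and how far the forming bonds have come at that point.

The reaction as drawn is `CC[C:4]#[N+:5][O-:8].Fc1cc(F)cc([C:7]#[N:9])c1>>CC[c:4]1[n:5][o:8][c:7](-c2cc(F)cc(F)c2)[n:9]1`.

Begin at the reactant end, where the two molecules are as drawn on the left of the arrow. One molecule, `CC[C:4]#[N+:5][O-:8]`, carries an ethyl group on C4. C4 is triply bonded to N5, N5 is bonded to O8, and the formal charges are positive on N5 and negative on O8. The other molecule, `Fc1cc(F)cc([C:7]#[N:9])c1`, has C7 triply bonded to N9, and C7 is attached to a benzene ring that bears two fluorine atoms.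

Reading across the arrow, two bonds form: C4-N9 joins the carbon that bears the ethyl group to the cyano nitrogen, and O8-C7 joins the oxygen to the cyano carbon. C4, N5, O8, C7 and N9 then make up a ring of five atoms in `CC[c:4]1[n:5][o:8][c:7](-c2cc(F)cc(F)c2)[n:9]1`, with the ethyl group on C4 and the difluorinated benzene ring on C7. N5-O8, C4-N5 and N9-C7 remain as links of that ring.

The step drawn here, read from left to right, is a 1,3-dipolar cycloaddition of a nitrile oxide to a cyano group.

Three matters stay open, and each is taken in turn along the path. For the numbers, energies are given in electronic energy at B3LYP-D3(BJ)/def2-SVP in the gas phase and a barrier is counted from the complex of the two partners, unless something else is named. In addition, by bond order is meant the Wiberg bond order in the IAO basis. The path has a single stage.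

Where on that path does the transition state lie? 31% of the stretch of the path in which the bonds change lies before the transition state. Take C4 with N9 and O8 with C7 at that place. Once 31% of the stretch of the path in which the bonds change lies behind, the electronic energy at B3LYP-D3(BJ)/def2-SVP in the gas phase has come to 18.2 kcal/mol above the complex of the two partners; C4-N9 measures 2.05 Å (bond order 0.30), O8-C7 measures 2.22 Å (0.23).

How high is the barrier? The calculation gives a barrier of 18.2 kcal/mol at B3LYP-D3(BJ)/def2-SVP in the gas phase, in electronic energy, above the complex of the two partners. Beside it stands a barrier of 19.0 kcal/mol at ωB97M-V/def2-TZVP//B3LYP-D3(BJ)/def2-SVP in the gas phase, in electronic energy, above the complex of the two partners.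

How far have the two forming bonds come at the transition state? At the transition state the two forming bonds stand, on average, at 22% of their change in bond order; under 40% counts as early and over 60% as late, so it is early; the per cent of the stretch measures something else, the place on the way.

Return then to C4-N9 and O8-C7 in the new ring. Once 96% of the stretch of the path in which the bonds change lies behind, the electronic energy at B3LYP-D3(BJ)/def2-SVP in the gas phase has come to 35.7 kcal/mol below the complex of the two partners; C4-N9 measures 1.41 Å (bond order 1.18), O8-C7 measures 1.48 Å (1.01).

The point at 96% of that stretch is not the path's end: its energy stands 13.5 kcal/mol above the minimum at the product end of the path. For the whole step the calculation finds a reaction energy of -49.2 kcal/mol at B3LYP-D3(BJ)/def2-SVP in the gas phase, in electronic energy, between the minima at the two ends of the path.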